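On the board we have `C[NH:2][CH3:6].N/[N:4]=[CH:11]\O>>C[NH:2][CH:11](O)[N:4](N)[CH3:6]` and, beneath it, `C/C=C(N)/[CH:5]=[N:8]\C.[H][H]>>C/C=C(\N)[CH2:5][NH:8]C`. Which of the two has the higher barrier in electronic energy, the shift of a methyl group from dimethylamine onto a carbon-nitrogen double bond or the addition of dihydrogen across an imine, and is the gap between them still there in free energy?

We take the first reaction apart. One partner is dimethylamine, `C[NH:2][CH3:6]`. Its nitrogen N2 carries one hydrogen and two methyl groups, and one of these methyl groups is C6. The other partner is `N/[N:4]=[CH:11]\O`. At its centre N4 is doubly bonded to C11. N4 carries an amino group, and C11 carries a hydroxyl group and one hydrogen. While we are here we count the bonds to hydrogen: seven in dimethylamine and four in its partner.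

Now we mark what changes. Two bonds form and one breaks. N2-C11 forms, and the amine nitrogen ends up on the carbon that holds the hydroxyl group. C6-N4 forms, and the methyl group ends up on the nitrogen that holds the amino group. C6-N2 breaks, and the methyl carbon leaves the nitrogen it started on. C11-N4 drops to a single bond. The reacting atoms N2, C11, N4 and C6 form a ring of four at the saddle point. The product is `C[NH:2][CH:11](O)[N:4](N)[CH3:6]`. In it C11 is a saturated carbon that holds the hydroxyl group, its hydrogen, N2 and N4. N4 now bears three groups: the amino group, the methyl group C6 and C11. N2 keeps its hydrogen and its other methyl group. Every hydrogen stands on the same atom at the end as at the start.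

We turn to the second reaction. One partner is `C/C=C(N)/[CH:5]=[N:8]\C`. It has an imine, C5 doubly bonded to N8, and N8 carries a methyl group. C5 carries one hydrogen and is joined to an alkene carbon that bears an amino group. The other alkene carbon bears a methyl group and a hydrogen. The other partner is dihydrogen, `[H][H]`, made of Ha and Hb. We count again: ten bonds to hydrogen in the imine, and one in dihydrogen.

Here too two bonds form and one breaks. C5-Hb forms, and the imine carbon becomes a methylene group. N8-Ha forms, and the imine nitrogen becomes an amine nitrogen with a hydrogen of its own. Ha-Hb breaks, and with it dihydrogen is gone. C5-N8 drops to a single bond. The reacting atoms C5, Hb, Ha and N8 form a ring of four at the saddle point. The product is `C/C=C(\N)[CH2:5][NH:8]C`. The alkene, its amino group and its methyl group are drawn there just where they were.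

We step back and look at both lines on the board. In each, a carbon-nitrogen double bond takes up the two ends of a single bond of the partner, one end on carbon and one on nitrogen. In each, four atoms close the ring in which the change happens. What is handed over is different: a methyl group and an amine nitrogen in one line, two hydrogen atoms in the other. The groups around the double bond are different as well: a hydroxyl group and an amino group in one, an amino-substituted alkene and a methyl group in the other. Read off the drawings, in the second reaction a hydrogen is among the atoms whose bonds form or break, in the first reaction none is; both start from two molecules and end as one.

The level is ωB97M-V/def2-TZVP on geometries from B3LYP-D3(BJ)/def2-SVP in the gas phase throughout; each barrier is counted from the separated molecules. Zero-point and thermal terms come from a frequency calculation at B3LYP-D3(BJ)/def2-SVP, at 298.15 K. From electronic energy to free energy, the first reaction's barrier in kcal/mol reads 73.1 (electronic energy), 73.1 (zero-point energy added), 72.3 (enthalpy), 85.4 (free energy, harmonic, 1 atm), 83.6 (free energy, low modes after Grimme, 1 M). For the second reaction, in kcal/mol: 75.3 in electronic energy, 77.6 with zero-point energy, 75.8 as an enthalpy, 84.7 as a free energy (harmonic, 1 atm), 82.8 as a free energy (low modes after Grimme, 1 M). From 1 atm to 1 M both free-energy barriers fall by 1.9 kcal/mol at 298.15 K (RT ln 24.46): in each reaction two molecules become one saddle point. The low modes' treatment after Grimme moves the first reaction's barrier by +0.1 and the second's by 0.0 kcal/mol in the last step, apart from the standard state.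

Back to the methyl shift set against the dihydrogen addition: in electronic energy the second reaction's barrier is the higher by 2.2 kcal/mol; in free energy (low modes after Grimme, 1 M) the two lie within 1.0 kcal/mol of each other: the gap has closed to within that mark. Comparing the amine that hands over a methyl group with the dihydrogen that hands over its two atoms, zero-point energy shifts the first reaction's barrier by 0.0 and the second reaction's by +2.3 kcal/mol; 2.3 kcal/mol lies between the two steps, and the lower one is the first reaction's. Counted through the bonds to hydrogen that we tallied off the drawings, the first reaction has eleven modes above 2,500 cm-1 in the two separate molecules and eleven at the saddle point; the second has eleven and ten; in both the first count equals the number of bonds to hydrogen atoms. Ha-Hb is the bond that breaks in the dihydrogen addition, and of the two zero-point steps the modes above 2,500 cm-1 give 0.0 in the first reaction and -6.6 kcal/mol in the second, 6.6 kcal/mol apart, the lower in the second reaction; all other modes together give 0.0 in the first and +8.9 kcal/mol in the second. Against the run of pairs of this kind, of which 72 in 100 show it, the reaction with a hydrogen among the atoms whose bonds form or break does not have the lower zero-point step. On the methyl shift from N2 to N4, the first reaction's zero-point step, 0.0 kcal/mol, lies below the first tenth of the 346 reactions from two molecules with no hydrogen among the atoms whose bonds form or break, whose changing bonds close a ring of four: median +1.3, first and last tenth +0.5 and +2.3 kcal/mol. Turning to the dihydrogen addition across C5 and N8, among the 605 reactions from two molecules with a hydrogen among the atoms whose bonds form or break, whose changing bonds close a ring of four, the zero-point step has a median of -0.1 and its first and last tenth at -1.5 and +1.1 kcal/mol: the second reaction's, +2.3 kcal/mol, lies above the last.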